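`CC[N:9]=[N+:8]=[N-:7].COCC[C:2]#[CH:5]>>CC[n:9]1[n:8][n:7][c:2](CCOC)[cH:5]1`

`COC[N:9]=[N+:8]=[N-:7].COCC[C:2]#[CH:5]>>COCC[c:2]1[n:7][n:8][n:9](COC)[cH:5]1`

The two reactions drawn here belong to one class: read from left to right, each is a 1,3-dipolar cycloaddition of an azide to an alkyne.

What stays the same in the ethyl member and the methoxymethyl member is the alkyne and the set of atoms that react. The alkyne is a terminal one: C5 carries a hydrogen, and C2 carries a chain of two methylene groups that ends in a methoxy group. The azide of the ethyl member is ethyl azide, and that of the methoxymethyl member is methoxymethyl azide. Each azide holds a chain of three nitrogens, N9, N8 and N7, with the formal positive charge on N8 and the formal negative charge on N7. In both reactions two bonds form, N9-C5 and N7-C2, and none of the drawn bonds breaks. The alkyne's C5-C2 remains as a ring bond. One group differs, and it sits on N9, an atom that gains a bond. In the ethyl member that group is ethyl; in the methoxymethyl member it is a methylene carrying a methoxy group, whose oxygen is separated from N9 by that methylene. Each product is a triazole, a five-membered ring of three adjacent nitrogens and two carbons. In it, C5 keeps its hydrogen and stands between N9, which bears the varied group, and C2, which bears the chain.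

Every barrier below is an electronic energy in the gas phase; a gap is called only where it is larger than 1.0 kcal/mol; the geometries come from B3LYP-D3(BJ)/def2-SVP for both levels; both members' barriers are counted from the separated molecules.

At B3LYP-D3(BJ)/def2-SVP one finds a barrier of 16.0 kcal/mol for the ethyl member and of 15.0 kcal/mol for the methoxymethyl member: the two lie 1.0 kcal/mol apart, too close to call.

The ethyl member comes to a barrier of 22.0 kcal/mol at ωB97M-V/def2-TZVP, the methoxymethyl member to one of 20.8 kcal/mol; the methoxymethyl member's is the lower by 1.2 kcal/mol.

The change from B3LYP-D3(BJ)/def2-SVP to ωB97M-V/def2-TZVP moves the ethyl member's barrier by +6.0 kcal/mol and the methoxymethyl member's by +5.8 kcal/mol; the gap, the methoxymethyl member's barrier less the ethyl member's, goes from -1.0 kcal/mol to -1.2 kcal/mol: a move of 0.2 kcal/mol.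

Among 510 counted pairs that 385 reactions of the class form, a barrier's move has a median size of 6.0 kcal/mol, a gap's move one of 0.3 kcal/mol, and eight of ten gaps move by no more than 0.7 kcal/mol; the order that is called at B3LYP-D3(BJ)/def2-SVP, in 267 pairs, stands at ωB97M-V/def2-TZVP in 231, is turned round in 1 and is too close to call in 35; this pair is among those counted.

With a further pair of the class in view, the gap at B3LYP-D3(BJ)/def2-SVP stands for the gap at ωB97M-V/def2-TZVP, give or take 0.7 kcal/mol in eight cases of ten; a single barrier is another matter: its median move, 6.0 kcal/mol, is at least twice the gap's, 0.3 kcal/mol; none of these numbers says how accurate either level is.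

For this pair the gap's move is 0.2 kcal/mol: within the 0.7 kcal/mol that covers eight cases of ten; the order of the two is too close to call at B3LYP-D3(BJ)/def2-SVP and called at ωB97M-V/def2-TZVP, with the methoxymethyl member the lower.

How often such an estimate holds was counted on some computed cases of the class; for further cases it may hold less often.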